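`C[C:7]1=[C:9](c2ccc(Cl)cc2)[C@H:3]2CC[C@@H:4]1[C:6]2=[O:8]`

Two bonds have to be broken, C3-C6 and C4-C6, in the reaction `C[C:7]1=[C:9](c2ccc(Cl)cc2)[C@H:3]2CC[C@@H:4]1[C:6]2=[O:8]>>C[C:7]1=[CH:4]CC[CH:3]=[C:9]1c1ccc(Cl)cc1.[C-:6]#[O+:8]`. The step drawn here, read from left to right, is a cheletropic loss of carbon monoxide from a cyclic ketone to a diene. The reactant `C[C:7]1=[C:9](c2ccc(Cl)cc2)[C@H:3]2CC[C@@H:4]1[C:6]2=[O:8]` is a bridged bicyclic ketone: a six-membered carbon ring spanned across opposite ring atoms by a one-carbon carbonyl bridge. The bridge carbon is C6, which carries O8 by a double bond and is bonded to C3 and C4. Each of C3 and C4 bears one hydrogen and is a stereocentre as drawn. C3 is bonded to C9 and C4 to C7, and a pair of methylene groups links C3 to C4 to close the ring. Between C9 and C7 stands the carbon-carbon double bond of the reactant; C9 carries a para-chlorophenyl group and C7 a methyl group. On the product side stand two molecules. One is `C[C:7]1=[CH:4]CC[CH:3]=[C:9]1c1ccc(Cl)cc1`, a six-membered carbon ring with two double bonds, the diene of the step. The other is `[C-:6]#[O+:8]`, carbon monoxide, made up of C6 and O8. Neither product holds a bond between atoms that are unbonded in the reactant. In the diene, C3-C9 rises to a double bond and C7-C4 rises to a double bond, while C9-C7 drops to a single bond. C3 and C4, now alkene carbons, are no longer stereocentres. C6-O8 is drawn as a triple bond in the carbon monoxide, with a formal negative charge on C6 and a formal positive charge on O8. By reaction energy is meant the difference between the separate, relaxed molecules of the two sides; only the level of the energy changes: the geometries are those of B3LYP-D3(BJ)/def2-SVP; electronic energies in the gas phase are used throughout. This step's reaction energy is 14.1 kcal/mol at B3LYP-D3(BJ)/def2-SVP and 8.1 kcal/mol at B3LYP-D3(BJ)/def2-TZVP; that is a shift of -6.0 kcal/mol. Among the 454 steps counted for this class, the shift has its median at -6.3 kcal/mol; -6.9 kcal/mol to -5.6 kcal/mol holds eight of ten; among those counted, this step lies inside that span. On a further step of the class, the reaction energy at B3LYP-D3(BJ)/def2-TZVP is estimated as the one at B3LYP-D3(BJ)/def2-SVP less 6.3 kcal/mol, usually to within 0.7 kcal/mol, that span's farthest reach from its median; it is the shift's spread that the margin measures: how near either level comes to the true value is another matter. Applied to this step, the rule turns 14.1 kcal/mol into 7.8 kcal/mol (less 6.3 kcal/mol), against 8.1 kcal/mol at B3LYP-D3(BJ)/def2-TZVP; the difference, 0.3 kcal/mol, is inside the margin.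

How often such an estimate holds was counted on some computed cases of the class; for further cases it may hold less often.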